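`c1ccc(C[C:9](Cc2ccccn2)=[O+:1][O-:8])nc1`

Which bonds have to be made and broken among C9, O1 and O8 in this reaction: `c1ccc(C[C:9](Cc2ccccn2)=[O+:1][O-:8])nc1>>c1ccc(C[C:9]2(Cc3ccccn3)[O:8][O:1]2)nc1`?

The step drawn here, read from left to right, is a closure of a carbonyl oxide to a dioxirane.

What stands on the left of the arrow? The molecule is a carbonyl oxide. C9 is joined to O1 by a double bond, and O1 is joined to O8 by a single bond. O1 carries a formal positive charge and O8 a formal negative charge. O8 has O1 as its one bonded neighbour.

What stands on the right? The molecule is a dioxirane, and its new ring is three-membered, made of one carbon and two oxygen atoms. The drawing shows no formal charge anywhere in this molecule.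

Which bond is new on the product side? C9-O8 forms, and this bond closes the ring. O8 is now bonded to both O1 and C9.

Which bond is gone? The drawing shows none: no atom leaves its partner. C9-O1 remains between the same two atoms and drops to a single bond.

What else sits at the reacting atoms? C9 carries two methylene groups on both sides of the arrow. Each of them leads to a pyridine ring and is attached at the ring carbon next to the ring nitrogen, which makes the two arms identical as drawn. C9 has three bonded neighbours on the left and four on the right. The oxygen atoms carry no substituent of their own.

All energies are electronic energies in the gas phase; one set of geometries, optimised at B3LYP-D3(BJ)/def2-SVP, serves both levels; reaction energies are differences between the reactant and the product, each at its lowest located minimum.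

This step's reaction energy reads -18.5 kcal/mol at B3LYP-D3(BJ)/def2-SVP and -15.6 kcal/mol at B3LYP-D3(BJ)/def2-TZVP; the shift is +2.9 kcal/mol.

Within the class, over 32 counted steps, the median shift is +2.0 kcal/mol and eight of ten fall between +1.1 kcal/mol and +2.6 kcal/mol; this step is among those counted and lies over that span.

With a further step of this class in hand, add 2.0 kcal/mol to the value at B3LYP-D3(BJ)/def2-SVP, and the result estimates that step's reaction energy at B3LYP-D3(BJ)/def2-TZVP; 0.9 kcal/mol is the margin (how far that span reaches from its median); that margin is on the change of level alone.

For this step the rule yields -18.5 kcal/mol plus 2.0 kcal/mol, that is -16.5 kcal/mol; the calculation at B3LYP-D3(BJ)/def2-TZVP has -15.6 kcal/mol; the two values lie 0.9 kcal/mol apart, inside the margin; taken over unchanged, the value at B3LYP-D3(BJ)/def2-SVP would lie 2.9 kcal/mol from the one at B3LYP-D3(BJ)/def2-TZVP; since the margin is the span's longer side, a step beyond the end nearer the median can still lie inside it.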